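`Br[C:4]([CH:6]=[CH2:1])=[CH2:3].C[C:7](C=O)=[CH2:5]`

Change the group on C4 of this diene, and what happens to the barrier for closing the six-membered ring?

Take the bromo member as drawn: `Br[C:4]([CH:6]=[CH2:1])=[CH2:3].C[C:7](C=O)=[CH2:5]>>C[C@:7]1(C=O)[CH2:1][CH:6]=[C:4](Br)[CH2:3][CH2:5]1`. The diene `[CH2:1]=[CH:6][C:4](=[CH2:3])Br` meets `[CH2:5]=[C:7](C)C=O`, and two bonds form, C1-C7 and C3-C5. The reacting atoms make a ring of six atoms at the transition state. In the same step, C6-C4 rises to a double bond, and C1-C6, C4-C3 and C7-C5 each drop to a single bond. C7 carries a methyl group and a formyl group, and C5 is the bare methylene end of that partner.

The partner stays the same through the whole series. All that changes is the group on C4. That carbon is bonded directly to C3, one of the two diene carbons that take a new bond, and C1, the other one, is reached from C4 through C6. The group itself takes part in neither new bond.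

The other four dienes are the fluoro member `[CH2:1]=[CH:6][C:4](=[CH2:3])F`, the chloro member `[CH2:1]=[CH:6][C:4](=[CH2:3])Cl`, the trifluoromethyl member `[CH2:1]=[CH:6][C:4](=[CH2:3])C(F)(F)F` and the methoxy member `[CH2:1]=[CH:6][C:4](=[CH2:3])OC`. Reading the drawings, three of the five, bromo, fluoro and chloro, put a halogen straight onto C4. The trifluoromethyl member puts a carbon there, carrying three fluorines. The methoxy member puts an oxygen there, carrying a methyl group.

Three things are open. How high is the climb for each diene? Does the energy of the whole reaction go along with it? And how much of each new bond is there at the top?

Before any energy, the setting, unless another is named: electronic energy, ωB97M-V/def2-TZVP//B3LYP-D3(BJ)/def2-SVP, the gas phase, with a barrier measured from the separated molecules. Run the five dienes against the same partner and the climb comes out, in rising order of the barrier in electronic energy above the separated molecules at ωB97M-V/def2-TZVP//B3LYP-D3(BJ)/def2-SVP in the gas phase: the methoxy member, 18.1 kcal/mol, and the trifluoromethyl member, 18.4 kcal/mol, about the same; the bromo member, 19.7 kcal/mol, and the chloro member, 19.8 kcal/mol, about the same; the fluoro member, 20.9 kcal/mol. Across the series the calculation finds a range of 2.8 kcal/mol between the lowest and the highest value of the barrier in electronic energy above the separated molecules at ωB97M-V/def2-TZVP//B3LYP-D3(BJ)/def2-SVP in the gas phase in the series.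

Now the products. On the halogen side there is a reaction energy for the bromo member of -44.8 kcal/mol in electronic energy between the separate, relaxed molecules of the two sides at ωB97M-V/def2-TZVP//B3LYP-D3(BJ)/def2-SVP in the gas phase. Beside it stands a reaction energy for the fluoro member of -43.9 kcal/mol in electronic energy between the separate, relaxed molecules of the two sides at ωB97M-V/def2-TZVP//B3LYP-D3(BJ)/def2-SVP in the gas phase. Then comes a reaction energy for the chloro member of -44.7 kcal/mol in electronic energy between the separate, relaxed molecules of the two sides at ωB97M-V/def2-TZVP//B3LYP-D3(BJ)/def2-SVP in the gas phase. With carbon on C4 the figure is a reaction energy for the trifluoromethyl member of -46.6 kcal/mol in electronic energy between the separate, relaxed molecules of the two sides at ωB97M-V/def2-TZVP//B3LYP-D3(BJ)/def2-SVP in the gas phase. With oxygen on C4 it is a reaction energy for the methoxy member of -43.2 kcal/mol in electronic energy between the separate, relaxed molecules of the two sides at ωB97M-V/def2-TZVP//B3LYP-D3(BJ)/def2-SVP in the gas phase. Does the reaction energy go along with the barrier here?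

Among the five members, in three of the five pairs that differ in both, the lower barrier in electronic energy above the separated molecules at ωB97M-V/def2-TZVP//B3LYP-D3(BJ)/def2-SVP in the gas phase goes with the lower reaction energy between the separate, relaxed molecules of the two sides, in the other two with the higher: the two do not go one way together; in three further pairs the barrier differs though the reaction energy does not.

Now the transition state: how long are the two new bonds there? At the carbon that carries the methyl and formyl groups, in rising order of the length of C1-C7 at the transition state: the bromo member, 2.67 Å, and the chloro member, 2.68 Å, and the fluoro member, 2.68 Å, and the trifluoromethyl member, 2.69 Å, about the same; the methoxy member, 2.88 Å. At the methylene end C5, in rising order of the length of C3-C5 at the transition state: the fluoro member, 2.04 Å, and the bromo member, 2.05 Å, and the chloro member, 2.05 Å, and the trifluoromethyl member, 2.05 Å, about the same; the methoxy member, 2.09 Å.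

A second gauge comes from the bonding itself. The bond orders are of Wiberg's kind, in the IAO basis, at B3LYP-D3(BJ)/def2-SVP. With that gauge, how much of each new bond is in place? For the bond to C7, in rising order of the share of its change in bond order that C1-C7 has made at the transition state: the methoxy member, 11%; the bromo member, 18%, and the chloro member, 18%, and the fluoro member, 18%, and the trifluoromethyl member, 18%, about the same. For the bond to C5, C3-C5 has made 43% of its change in bond order at the transition state of the methoxy member. Among the halogens, C3-C5 has made 47% of its change in bond order at the transition state of the chloro member, C3-C5 has made 47% of its change in bond order at the transition state of the fluoro member and C3-C5 has made 46% of its change in bond order at the transition state of the bromo member. With carbon on C4, C3-C5 has made 46% of its change in bond order at the transition state of the trifluoromethyl member.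

Setting the pair side by side for the oxygen-bearing diene, at the transition state of the methoxy member, C3-C5 is further along than C1-C7. Placed along the path, the transition state is early in all five members.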